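Which groups sit on the reacting atoms of `CC(=O)[CH:9]=[N+:8]=[N-:6].c1coc([C:2]#[N:4])n1>>CC(=O)[C@@H:9]1[N:8]=[N:6][N:4]=[C:2]1c1ncco1`? On the left, C9 carries a hydrogen and an acetyl group, whose carbonyl carbon is bound directly to C9, and it is joined to the chain of N8 and N6. On the right, C2 is the carbon of a cyano group, and its other bond goes to an oxazole ring, at the ring carbon that lies between the ring oxygen and the ring nitrogen.

As drawn, from left to right, this step is a 1,3-dipolar cycloaddition of a diazo compound to a nitrile.

What are the two molecules? The one on the left, `CC(=O)[CH:9]=[N+:8]=[N-:6]`, is a diazo ketone: a methyl group and the diazo carbon C9 flank one carbonyl group. As drawn, N8 bears a positive formal charge and N6 a negative one, and the molecule as a whole is neutral. The one on the right, `[N:4]#[C:2]c1ncco1`, is a nitrile on a five-membered oxazole ring. C2 and N4 share a triple bond, and N4 is a terminal atom.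

Which bonds change? Two bonds form: C9-C2 joins the diazo carbon to the nitrile carbon, and N6-N4 joins the terminal nitrogen of one molecule to that of the other. C9-N8 drops to a single bond, and C2-N4 drops to a double bond. N8-N6 is drawn as a double bond on both sides of the arrow.

What is new in the product, `CC(=O)[C@@H:9]1[N:8]=[N:6][N:4]=[C:2]1c1ncco1`? It has a five-membered ring of C9, N8, N6, N4 and C2, with three nitrogens in a row and no formal charges. C9 now bears its hydrogen, its acetyl group, N8 and C2, and it is a stereocentre, drawn with one configuration. C2 bears the oxazole ring and a double bond to N4.

The geometries come from B3LYP-D3(BJ)/def2-SVP; the barriers, electronic energies in the gas phase, count from the separated molecules.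

-6.7 kcal/mol: by so much this step's barrier moves from B3LYP/def2-SVP, 24.3 kcal/mol, to B3LYP-D3(BJ)/def2-SVP, 17.6 kcal/mol.

In its class, 47 steps computed alike, the same change comes to -6.6 kcal/mol in the median and to between -8.7 kcal/mol and -5.2 kcal/mol in eight of ten: this step lies inside that span.

A next step of this class computed alike: its barrier at B3LYP/def2-SVP plus the class's median, give or take 2.1 kcal/mol, is what to expect at B3LYP-D3(BJ)/def2-SVP: it held in eight of ten or more of these steps.

This step's own sum, 17.7 kcal/mol, misses its barrier at B3LYP-D3(BJ)/def2-SVP by 0.1 kcal/mol: within the allowance; with nothing added the two barriers lie 6.7 kcal/mol apart; this step is itself among the 47 steps counted.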